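The bonds to be made and broken are read off `C[C:7](=O)[C@:4]1(C)[CH:3]=[CH:9][C:1](C)=[CH:6]1>>C[C:7](=O)[C@@H:6]1[C:4](C)=[CH:3][CH:9]=[C:1]1C`: C7-C6 forms and C7-C4 breaks. The step drawn here, read from left to right, is a [1,5]-sigmatropic shift of an acyl group around a cyclopentadiene ring.

The reactant is a ketone built on a five-membered carbon ring, which runs from C4 through C3, C9, C1 and C6 back to C4. C4 is the one saturated ring atom, and as drawn it is a stereocentre. It carries a methyl group and an acetyl group, and the carbonyl carbon of that acetyl group is C7. The two ring double bonds of the reactant are C9-C3 and C6-C1, and the single ring bond between C9 and C1 joins them into a conjugated diene. C1 bears a second methyl group, whereas C3, C9 and C6 each bear one hydrogen.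

The migrating carbon C7 keeps its oxygen and its methyl group, so the acetyl group moves as a unit. It moves from C4 to C6, a direct ring neighbour of C4. The atom it leaves is therefore fully substituted, with a methyl group and two ring carbons beside C7. The atom it reaches carries a hydrogen and stands next to the methyl-bearing C1.

C4-C3 rises to a double bond, and C1-C9 rises to a double bond. C6-C1 drops to a single bond, and C9-C3 drops to a single bond. The ring atoms C4 and C6 remain bonded to each other throughout, and no hydrogen changes its carbon.

The product is an isomer of the reactant and again a cyclopentadiene with a five-membered ring. Its saturated ring atom is now C6, which bears the acetyl group and its hydrogen. C6 stands between C4 and C1, and each of these two ring carbons carries a methyl group. The remaining ring atoms, C3 and C9, each keep one hydrogen.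

Energies are electronic, at B3LYP-D3(BJ)/def2-SVP in the gas phase, counted from the minimum at the reactant end of the path; how far a bond has come means the share made of its change in Wiberg bond order between the path's two ends. The barrier comes to 22.9 kcal/mol, the reaction energy to -3.9 kcal/mol. The saddle point in numbers: C7-C6 1.94 Å (bond order 0.40) and C7-C4 1.95 Å (bond order 0.41). 49%: so far, on the mean, the two forming and breaking bonds have come at the saddle point; over 97 steps of the class, computed alike, the median is 50%, and the middle eight tenths run from 48% to 52%: this step lies at the lower edge of that span, within a point of its end. These steps split at their median reaction energy, -1.7 kcal/mol: the half with the lower reaction energies has its saddle points at a median of 49%, the other half at 50%: within a point of each other: in this class the two halves do not part; this step is of the half with the lower reaction energies. Its class beside two others computed alike, in the order of their median reaction energies; each gives that median and the median of how far the bonds have come at the saddle points: 357 steps of the kind a 1,3-dipolar cycloaddition of a nitrile sulfide to an alkyne: -75.0 kcal/mol, 18%; 53 steps of the kind a transfer of two hydrogens from an amine borane to an imine: -19.8 kcal/mol, 38%; this step's own class, 97 steps: -1.7 kcal/mol, 50%. On a next step of this step's class allow for 2 points to either side of the class's median: eight of ten or more of its steps lie within that.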